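`[RhH2+:7]<-1<-2(<-[P:3](C)(C)CCC[P:5]1(C)C)(<-[CH2:6]=[CH:1]2C[O:8]c1ccc(cc1)N1C(C)(N=C(N=C1N)N)C)<-[OH:2]C`

The bonds at stake are C6-H7, Rh7-H7 and Rh7-C6, and the whole step stands here: `[RhH2+:7]<-1<-2(<-[P:3](C)(C)CCC[P:5]1(C)C)(<-[CH2:6]=[CH:1]2C[O:8]c1ccc(cc1)N1C(C)(N=C(N=C1N)N)C)<-[OH:2]C>>[RhH+:7]<-1(<-[P:3](CCC[P:5]1(C)C)(C)C)(<-[OH:2]C)[C@H:1]([CH3:6])C[O:8]c1ccc(cc1)N1C(N=C(N)N=C1N)(C)C`

C6-H7 forms while Rh7-H7 and Rh7-C6 turn into an agostic contact. What happens here is a hydride shift from a cationic rhodium dihydride to the end carbon of a bound alkene. In the starting complex Rh7 holds bis(dimethylphosphino)propane and methanol. The neural network potential OrbMol v2 provided both geometries and energies. Arrows mark ligand atoms that lend electrons to the metal, and arrows from neighbouring carbons stand for one side-on hold.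

Read that way, the drawing puts the alkene C1-C6 side-on at Rh7, and the chain from P3 to P5 makes a six-membered ring with the metal. A second hydrogen stays on Rh7 in both drawings. At C1 a methylene group leads to O8 and on to a benzene ring, whose opposite position bears a six-membered ring of three nitrogens and three carbons, with two amino groups and two methyl groups. In the final drawing C6 is a methyl carbon and C1 is bonded to Rh7.

The drawing leaves several matters open. How many arrangements of the ligands were computed? One arrangement of the ligands was computed. Does a counterion accompany the complex? The whole carries a single positive charge in all, and no counterion was included. How does the alkene lie at the start? The alkene starts lined up with the bond from Rh7 to H7, so no turn is in the barrier. Does the metal keep any hold on H7 and C6 at the end? At the end H7 and C6 are held by Rh7 in an agostic contact that is not drawn. Does H2 of the methanol reach O8? At the saddle point the contact H2···O8 is 1.7 Å; it is 1.8 Å before the step and 1.7 Å after the step.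

The three points can now be read in turn, first at the metal. Rh7-H7 passes from 1.58 Å before the step to 1.62 Å at the transition state and to 1.89 Å after the step, and Rh7-C6 passes from 2.25 Å before the step to 2.23 Å at the transition state and to 2.35 Å after the step. After the step C6-H7 measures 1.17 Å; no length is given for C6-H7 at the saddle point, where the method is less sure. The carbon frame comes next. Before the step C1-C6 is 1.38 Å, at the saddle point 1.42 Å, after the step 1.50 Å, and Rh7-C1 goes from 2.16 Å in the transition state to 2.07 Å after the step. The two phosphorus atoms follow. Rh7-P3 goes from 2.37 Å before the step to 2.32 Å at the transition state and to 2.22 Å after the step, and Rh7-P5 is 2.27 Å before the step, 2.31 Å at the transition state and 2.36 Å after the step.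

The energies remain. OrbMol v2 aims to copy ωB97M-V/def2-TZVPD; a small network trained at this level on similar steps corrected the electronic energies. The electronic energies include no zero-point energy, while a hydrogen moves in this step. Gas-phase electronic energy is meant, counted from the starting form. The path runs through a saddle point 3.2 kcal/mol above the start. A single starting conformer lies behind the barrier. Counted from the start, the final form is 3.9 kcal/mol lower. That final form then faces 7.1 kcal/mol for the reverse step.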